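Groups at the reacting atoms, as drawn in `C[CH:8]=[N+:2]=[N-:9].CC(C)N(C)[C:1]#[N:4]>>CC(C)N(C)[C:1]1=[N:4][N:9]=[N:2][C@@H:8]1C`: C8 carries a methyl group and one hydrogen, and C1 carries an amine nitrogen that bears a methyl group and an isopropyl group. The step drawn here, read from left to right, is a 1,3-dipolar cycloaddition of a diazo compound to a nitrile. On the left stand two molecules. The diazo partner `C[CH:8]=[N+:2]=[N-:9]` has C8 doubly bonded to N2, with N2 formally positive and the end nitrogen N9 formally negative. The nitrile partner `CC(C)N(C)[C:1]#[N:4]` has C1 triply bonded to the terminal nitrogen N4. On the right stands one molecule, `CC(C)N(C)[C:1]1=[N:4][N:9]=[N:2][C@@H:8]1C`, a five-membered ring of C1, N4, N9, N2 and C8 with no formal charges. Two bonds are new: C8-C1 forms between the two carbons, and N9-N4 forms between the two end nitrogens. No pair of atoms bonded on the left is parted on the right. C8-N2 drops to a single bond. C1-N4 is triple on the left and double on the right. In the ring, C8 has four different neighbours, namely C1, N2, its methyl group and its hydrogen, and the drawing fixes its configuration. Each reaction energy is taken between the separate, relaxed molecules of the two sides; both levels are run on one set of geometries, from B3LYP-D3(BJ)/def2-SVP; the comparison is of electronic energies in the gas phase. For this step the calculation gives a reaction energy of -17.7 kcal/mol at B3LYP/def2-SVP and of -24.4 kcal/mol at B3LYP-D3(BJ)/def2-SVP; that is a shift of -6.7 kcal/mol. Within the class, over 63 counted steps, the median shift is -6.5 kcal/mol, with eight of ten between -8.5 kcal/mol and -5.0 kcal/mol; this step is among those counted and lies inside that span. With a further step of this class in hand, the class's rule gives that step's reaction energy at B3LYP-D3(BJ)/def2-SVP as the one at B3LYP/def2-SVP less 6.5 kcal/mol, with a margin of 2.0 kcal/mol (how far that span reaches from its median); such a margin covers the move from one level to the other and says nothing of the error left at the second. This step by the rule: -17.7 kcal/mol less 6.5 kcal/mol comes to -24.2 kcal/mol; the calculation at B3LYP-D3(BJ)/def2-SVP has -24.4 kcal/mol, a gap of 0.2 kcal/mol, inside the margin.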